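Question: what do the barriers of two computed reactions that share no molecule read in five kinds of energy, from the electronic energy to the free energy, and what do the two rows of numbers show side by side?

Answer. The first reaction is `O=[CH:2][CH2:8][NH:11][N:4]=[O:10]>>[O-]/[CH:2]=[O+:10]\[N:4]=[NH+:11]/[CH2-:8]` and the second reaction is `C[NH:13][CH:14]=[C:1]=N.[CH2:3]=[CH2:9]>>[H]/N=[C:1](/[CH:14]1[CH2:3][CH2:9]1)[NH:13]C`.

The first reaction takes in one molecule, `O=[CH:2][CH2:8][NH:11][N:4]=[O:10]`. It is an open chain. At one end stands an aldehyde group, whose carbon is C2. Then come the methylene carbon C8, the nitrogen N11 with its hydrogen, and a nitroso group made of N4 and O10. One bond breaks and one forms. C8-C2 breaks, and the aldehyde carbon leaves the methylene group. C2-O10 forms, and the same carbon is tied to the oxygen of the nitroso group. N4-O10, drawn double in the reactant, drops to a single bond, and so does the double bond from C2 to the aldehyde oxygen. The nitrogen-nitrogen bond, drawn single at the start, is drawn double at the end. The formyl unit has moved from a carbon to an oxygen, and every hydrogen stays on the atom that held it. The product `[O-]/[CH:2]=[O+:10]\[N:4]=[NH+:11]/[CH2-:8]` is again one open chain, now in the sequence C8, N11, N4, O10, C2. It bears four formal charges that the reactant does not have: minus on C8 and on the oxygen that was the aldehyde oxygen, plus on N11 and on O10. How high is the barrier of this shift in each kind of energy?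

The level is ωB97M-V/def2-TZVP on geometries from B3LYP-D3(BJ)/def2-SVP in the gas phase throughout; the first reaction's barriers are counted from the minimum at the reactant end of the path, the second's from the separated molecules. Temperature 298.15 K; zero-point and thermal terms from the frequencies at B3LYP-D3(BJ)/def2-SVP. For the first reaction, in kcal/mol: 47.7 in electronic energy, 47.0 with zero-point energy, 46.3 as an enthalpy, 48.5 as a free energy (harmonic, 1 atm), 48.1 as a free energy (low modes after Grimme, 1 M).

The second reaction takes in two molecules. One is `C[NH:13][CH:14]=[C:1]=N`: a methylamino group with the nitrogen N13 stands on C14, C14 is doubly bonded to C1, and C1 is doubly bonded to an end nitrogen that carries a hydrogen. The other is ethene, `[CH2:3]=[CH2:9]`, with the carbons C3 and C9. Three bonds form and one breaks. C14-C3 forms and C14-C9 forms, which ties the one carbon to both ends of ethene. C9-C3 drops to a single bond. C14-N13 breaks and N13-C1 forms, and the methylamino group has moved to the neighbouring carbon. C14-C1 drops to a single bond. The product is `[H]/N=[C:1](/[CH:14]1[CH2:3][CH2:9]1)[NH:13]C`. A three-membered ring of carbon atoms is there at the end that was not there at the start. The carbon next to the ring now holds the methylamino group and keeps its double bond to the nitrogen with the hydrogen. No formal charge is drawn on either side of the arrow. How high is this barrier in the same five kinds of energy?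

From electronic energy to free energy, the second reaction's barrier in kcal/mol reads 47.3, 47.5 (zero-point energy added), 47.2 (enthalpy), 57.3 (free energy, harmonic, 1 atm), 55.9 (free energy, low modes after Grimme, 1 M).

Now the two drawings side by side. In both, a group leaves a carbon atom and ends on another atom of the same chain: a formyl group goes to oxygen in one case, a methylamino group goes to carbon in the other. In both, one molecule stands on the right of the arrow, and in both exactly one bond breaks. The drawings differ in much else. One product is an open chain with four formal charges, the other is uncharged and holds a ring. One reactant contains two oxygen atoms, the other pair contains none. On the count of molecules and on hydrogen, the second reaction starts from two molecules, the first reaction from one; in neither is a hydrogen among the atoms whose bonds form or break.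

What does the step from enthalpy to free energy come to in each? In the calculation, going from enthalpy to free energy (harmonic, 1 atm) moves the second reaction's barrier by +10.1 kcal/mol and the first reaction's by +2.2 kcal/mol: the second reaction's step is the higher by 7.9 kcal/mol. How do these two steps stand among other computed reactions of their own kind? Among the 6,951 computed reactions from one molecule the step from enthalpy to free energy has a median of +0.4 kcal/mol and its first and last tenth at -0.7 kcal/mol and +1.7 kcal/mol: the first reaction's, +2.2 kcal/mol, lies above the last. Among the 1,302 computed reactions from two molecules the step from enthalpy to free energy has a median of +12.4 kcal/mol and its first and last tenth at +10.4 kcal/mol and +14.0 kcal/mol: the second reaction's, +10.1 kcal/mol, lies below the first. The closing entry of each row is counted at another standard state. From 1 atm to 1 M: the second reaction's free-energy barrier, in which two molecules become one saddle point, falls by 1.9 kcal/mol at 298.15 K (RT ln 24.46); the first reaction's, in which one species goes in, stays as it is. Which order do the two barriers take at either end of the row? Here in electronic energy the two barriers lie within 1.0 kcal/mol of each other; in free energy (low modes after Grimme, 1 M) the second reaction's is the higher by 7.8 kcal/mol. And among pairs of this kind? The step from enthalpy to free energy is the higher for the reaction from two molecules, as in 100 of 100 pairs of this kind. At the saddle point the two partners are one structure: what were free motions of two whole molecules are vibrations of one; that costs entropy, and so free energy at 298.15 K.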